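`COC(=O)[N-:3][N+:5](C)=[CH2:8].C[Se][CH:7]=[CH2:9]`

Which bonds have to be made and broken among N3, N5, C7, C8 and C9? Read them off the step: `COC(=O)[N-:3][N+:5](C)=[CH2:8].C[Se][CH:7]=[CH2:9]>>COC(=O)[N:3]1[N:5](C)[CH2:8][C@@H:7]([Se]C)[CH2:9]1`. The step drawn here, read from left to right, is a 1,3-dipolar cycloaddition of an azomethine imine to an alkene.

What do you find on the left? Two molecules. The dipole, `[CH2:8]=[N+:5](C)[N-:3]C(=O)OC`, has three reacting atoms in a row: N3, N5 and C8. N3 carries the formal negative charge and the methoxycarbonyl group. N5 carries the formal positive charge and a methyl group, and a double bond joins it to C8, a methylene end. The alkene, `[CH2:9]=[CH:7][Se]C`, has a double bond between C7 and C9. C7 bears the methylseleno group, and C9 is a methylene end.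

And on the right? One molecule, `COC(=O)[N:3]1[CH2:9][C@H:7]([Se]C)[CH2:8][N:5]1C`, a five-membered ring with two neighbouring nitrogens. Which bonds are new? C8-C7 forms, from the methylene end of the dipole to the carbon that bears selenium. N3-C9 forms, from the nitrogen with the methoxycarbonyl group to the methylene end of the alkene. What is gone? C8-N5 drops to a single bond, and C7-C9 drops to a single bond. You will also find neither formal charge on the product side. Look at C7 once more: it is a stereocentre there, drawn with one definite configuration.

A reaction energy here is the product side's energy less the reactant side's, taken between the separate, relaxed molecules of the two sides; energies, geometries and harmonic frequencies alike come from B3LYP-D3(BJ)/def2-SVP, gas phase; in this class two molecules become one. For this step the calculation gives a reaction energy of -48.3 kcal/mol in electronic energy and of -43.8 kcal/mol with zero-point energy: its correction is +4.5 kcal/mol. The correction is a change in zero-point energy, the energy that every vibration keeps even at absolute zero: where two molecules join, part of their translation and rotation turns into new vibrations, which add to the product side's zero-point energy. Across all classes, over 22,029 computed steps in which two molecules become one (none larger than 28 non-hydrogen atoms), the median of the corrections is +4.5 kcal/mol and four in five fall between +3.4 kcal/mol and +5.6 kcal/mol; without a class to go by, the estimate is the electronic reaction energy plus 4.5 kcal/mol, give or take 1.1 kcal/mol. That margin comes from the classes counted, most of them cycloadditions, and holds less often outside them. Counting this class alone, 238 steps give a median correction of +4.7 kcal/mol, four in five between +4.3 kcal/mol and +5.1 kcal/mol; the step told here stands inside that range. To estimate the reaction energy with zero-point energy of a further step of this class, add 4.7 kcal/mol to its electronic reaction energy and allow 0.4 kcal/mol (how far that range reaches from its median); what the margin covers is the correction's spread, not the error of a reaction energy. For this step the coarser estimate, -43.8 kcal/mol, meets the computed value to the tenth. By the class's median, -48.3 kcal/mol plus 4.7 kcal/mol, the estimate for this step is -43.6 kcal/mol: a gap of 0.2 kcal/mol to the computed -43.8 kcal/mol, inside the class's margin of 0.4 kcal/mol; here the coarser rule comes nearer.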